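`CCOC(=O)C[C@:9]1([O:6]CC)[N:2]=[N:5]1`

C9-N2 and C9-N5 are the bonds I have to deal with in `CCOC(=O)C[C@:9]1([O:6]CC)[N:2]=[N:5]1>>CCOC(=O)C[C:9][O:6]CC.[N:2]#[N:5]`: both break, and as drawn nothing forms. As drawn, from left to right, this step is a loss of dinitrogen from a diazirine to a carbene.

I look at the reactant, `CCOC(=O)C[C:9]1([O:6]CC)[N:2]=[N:5]1`. It holds a three-membered ring. C9 is the one carbon of that ring. N2 and N5 complete it, joined to each other by a drawn double bond. C9 also carries O6, the oxygen of the ethoxy group, and a methylene that leads on to the ester group. On the right side I get `CC[O:6][C:9]CC(=O)OCC` and `[N:2]#[N:5]`. C9 keeps O6 and the methylene there, and the nitrogens have gone. N2-N5 is drawn triple in the product. C9-O6 is drawn single on both sides.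

My questions are set. Do C9-N2 and C9-N5 stretch alike on the way to the saddle point? What happens to N2-N5 on that way? Does C9-O6 take any part? Where does the saddle point lie, and how high is it? I settle the geometry before I touch any energy.

I begin with the reactant, which has C9-N2 at 1.47 Å at the reactant end of the path and C9-N5 at 1.45 Å. Moving on, the optimised structure of the saddle point has 2.04 Å for C9-N2 and 1.72 Å for C9-N5 at the transition state.

Lengths alone leave me short of a measure of progress. Charges are IAO charges and bond orders are Wiberg bond orders in the IAO basis, at B3LYP-D3(BJ)/def2-SVP. The bond order of C9-N2 at the transition state, 0.50, is smaller than that of C9-N5, 0.67. Counted as progress, C9-N2 stands at 46% of its change in bond order at the transition state, and C9-N5 stands at 29% of its change in bond order. The nitrogen pair shows a bond order of 2.33 for N2-N5. The link to the ethoxy oxygen shows a bond order of 1.29 for C9-O6.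

Now I place the saddle point on the path. On average the two breaking bonds stand at 38% of their change in bond order. The saddle point is early, and the path has a single stage.

Next comes the height. Energies are given in electronic energy at ωB97M-V/def2-TZVP//B3LYP-D3(BJ)/def2-SVP in the gas phase, unless something else is named, and a barrier is counted from the reactant at its lowest located minimum. How much does the answer depend on the functional? The barrier in electronic energy above the reactant at its lowest located minimum in the gas phase, always with the saddle point and the minima on both sides as optimised at B3LYP-D3(BJ)/def2-SVP, comes to 27.0 kcal/mol at B3LYP-D3(BJ)/def2-SVP, 33.0 kcal/mol at M06-2X/6-311+G(d,p), 30.3 kcal/mol at PBE0-D3(BJ)/def2-TZVP, 31.0 kcal/mol at ωB97X-D/def2-TZVP and 30.4 kcal/mol at ωB97M-V/def2-TZVP.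

I check one continuum as well. Going from the gas phase to the SMD (solvation model based on density) continuum model of acetonitrile at B3LYP-D3(BJ)/def2-SVP, in electronic energy, moves the barrier, counted from the reactant at its lowest located minimum, by 0.1 kcal/mol, which counts as about the same.

My last question is where the step ends. In the calculation it closes with a -1.2 kcal/mol reaction energy at ωB97M-V/def2-TZVP//B3LYP-D3(BJ)/def2-SVP in the gas phase, in electronic energy, between the separate, relaxed molecules of the two sides.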